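`CS(=O)(=O)[C:4]([CH:1]=[CH2:7])=[CH2:5].O=C[CH:9]=[CH2:3]`

Put the two dienes side by side and you find one change: the group on C4. In `[CH2:7]=[CH:1][C:4](=[CH2:5])S(C)(=O)=O` C4 carries a methylsulfonyl group, in `C=CC(=C)C(F)(F)F` a trifluoromethyl group, and the partner `C=CC=O` is untouched. You can follow the atoms in the first case: `CS(=O)(=O)[C:4]([CH:1]=[CH2:7])=[CH2:5].O=C[CH:9]=[CH2:3]>>CS(=O)(=O)[C:4]1=[CH:1][CH2:7][C@@H:9](C=O)[CH2:3][CH2:5]1`.

Where does the group sit relative to the reacting atoms? Two bonds form, C7-C9 and C5-C3. C4 itself forms no new bond, but it is a reacting atom all the same: C1-C4 rises to a double bond and C4-C5 drops to a single bond, as do C1-C7 and C3-C9. C5, one of the atoms that gains a bond, is its direct neighbour.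

So what do you want to ask? How high is the barrier with each group? Does the new bond at C5 respond to the change, or the new bond at C7? Does the end of the step shift?

Start with the energies. Throughout, unless something else is named, an energy here is an electronic energy at ωB97M-V/def2-TZVP on geometries from B3LYP-D3(BJ)/def2-SVP in the gas phase, and a barrier is counted from the separated molecules. What happens to the barrier when you make the swap? In the calculation, from the methylsulfonyl member to the trifluoromethyl member the barrier in electronic energy above the separated molecules at ωB97M-V/def2-TZVP//B3LYP-D3(BJ)/def2-SVP in the gas phase goes up by 2.4 kcal/mol, from 13.2 kcal/mol to 15.6 kcal/mol.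

Now open the two transition states. Each has its reacting atoms in a ring of six atoms and is endo, with the aldehyde's carbonyl group s-cis to the reacting double bond beside it. For what comes now, bond orders are Wiberg bond orders in the IAO basis, at B3LYP-D3(BJ)/def2-SVP. C5 is the neighbour of C4, so C5-C3 is the bond to inspect. What do you find there? The two members are about the same in the C5-C3 distance, the share of its change in bond order that C7-C9 has made and the share of its change in bond order that C5-C3 has made, all at the transition state.

Move to the other end of the diene, where C7 stands two bonds away from C4. What about C7-C9? C7-C9 at the transition state of the trifluoromethyl member, 2.59 Å, is longer than that bond at the transition state of the methylsulfonyl member, 2.55 Å.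

Which of the two new bonds has come further within each member? At the transition state of the methylsulfonyl member, C5-C3 is further along than C7-C9, and at the transition state of the trifluoromethyl member, C7-C9 is less advanced than C5-C3. And where on the path do these saddle points stand? The transition state is early in both members.

Now go to the end of the step, the six-membered rings of `CS(=O)(=O)C1=CC[C@@H](C=O)CC1` and `O=C[C@@H]1CC=C(C(F)(F)F)CC1`. The calculation has this for you: the reaction energy in electronic energy between the separate, relaxed molecules of the two sides at ωB97M-V/def2-TZVP//B3LYP-D3(BJ)/def2-SVP in the gas phase for the methylsulfonyl member, -49.6 kcal/mol, is lower than that for the trifluoromethyl member, -48.5 kcal/mol.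

Last, go back to the barriers, now with the method behind the geometries: the barrier in electronic energy above the separated molecules at B3LYP-D3(BJ)/def2-SVP in the gas phase for the trifluoromethyl member, 8.1 kcal/mol, is higher than that for the methylsulfonyl member, 5.5 kcal/mol.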